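Take the reaction as drawn, `CC(C)C[C:2]1=[C:6](C)[N:9](C)[C:7](=[O:3])[C:5]1=O>>CC(C)C[C:2](/[C:6](C)=[N:9]/C)=[C:5]=O.[C-:7]#[O+:3]`, and read off which groups sit on and next to the reacting atoms. As drawn, from left to right, this step is a loss of carbon monoxide from a pyrrole-2,3-dione to an imidoylketene.

What does the reactant look like? Its ring has five atoms. Walk round it and you meet C2, C6, N9, C7 and C5, and then you are back at C2. C2 bears an isobutyl group, C6 bears a methyl group, and a double bond joins these two carbons. N9 bears a second methyl group and is bonded to C6 and to C7. C7 carries O3 as a carbonyl oxygen. C5 carries a carbonyl oxygen of its own, and C7 and C5 are bonded to each other, which puts two carbonyl carbons side by side in the ring.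

Which bonds change? Two bonds break, and both belong to C7: N9-C7 and C7-C5. These two breaks take C7 and O3 out of the ring as carbon monoxide. In that small molecule, C7-O3 rises to a triple bond, with the formal negative charge drawn on C7 and the formal positive charge on O3.

And what about the atoms left behind? They now form an open chain, with no ring. N9-C6 rises to a double bond, C2-C6 drops to a single bond, and C5-C2 rises to a double bond. C5 now bears two double bonds, one to C2 and one to its oxygen, and that is the ketene.

Does any new bond form between atoms that were unbonded in the reactant? None does. The isobutyl group, both methyl groups and the oxygen on C5 keep the bonds they had.

In this class one molecule passes through the saddle point; level, geometries and harmonic frequencies: B3LYP-D3(BJ)/def2-SVP; an ideal gas, 298.15 K, 1 atm; barriers count from the reactant at its lowest located minimum. The Gibbs free energy of activation is the electronic barrier plus the changes in zero-point energy and thermal enthalpy, plus the entropy term, which is minus the temperature times the change in entropy. In electronic energy 51.6 kcal/mol, in free energy 46.8 kcal/mol: this reaction's correction comes to -4.8 kcal/mol. The entropy term alone comes to -2.1 kcal/mol: a single molecule keeps its translation and nearly all its rotation on the way to the saddle point. Four in five of 176 counted reactions of the class show a correction from -5.5 kcal/mol to -4.2 kcal/mol, median -4.8 kcal/mol; here it lies inside that range. Among these reactions a correction of -4.8 kcal/mol brought the electronic barrier to the one in free energy, within a margin of 0.7 kcal/mol, in at least four cases in five. For this reaction the median correction gives 46.8 kcal/mol, the computed barrier 46.8 kcal/mol: a gap of 0.0 kcal/mol, inside the margin.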